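A: Begin with the drawn reactant, `CC(C)[C@@H:3]([CH:1]=[CH2:6])[O:4][C:7](C)=[CH2:5]`. C3 carries an isopropyl group, the vinyl group made of C1 and C6, and the ether oxygen O4. O4 is bonded to C7, which bears a methyl group and the methylene end C5.

B: Which bonds have to change to reach `CC(C)/[CH:3]=[CH:1]\[CH2:6][CH2:5][C:7](C)=[O:4]`?

A: C5-C6 forms and O4-C3 breaks. C7-O4 rises to a double bond and C3-C1 rises to a double bond. C5-C7 drops to a single bond and C1-C6 drops to a single bond. At the transition state the reacting atoms form a ring of six, in the boat shape.

B: What would one say about the height from the structures alone?

A: The forecaster reasoned that the boat should cost extra over the chair arrangement of the same six atoms. It reasoned that the methyl group on C7 and the isopropyl group on C3 would ease the cleavage at oxygen, so that this penalty should be partly offset. For the reaction energy, the forecaster argued that trading a carbon-carbon double bond for a carbonyl should release energy, and that the cis alkene would trim the release slightly.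

B: Fix the convention, then.

A: For all energies, what follows is electronic energy at ωB97M-V/def2-TZVP on geometries from B3LYP-D3(BJ)/def2-SVP in the gas phase wherever nothing else is named, with each barrier counted from the reactant at its lowest located minimum. For this saddle point the calculation finds a barrier of 35.6 kcal/mol in electronic energy above the reactant at its lowest located minimum at ωB97M-V/def2-TZVP//B3LYP-D3(BJ)/def2-SVP in the gas phase. On the height, the blind forecast of 33.0 kcal/mol for the barrier in electronic energy above the reactant at its lowest located minimum at ωB97M-V/def2-TZVP//B3LYP-D3(BJ)/def2-SVP in the gas phase came out 2.6 kcal/mol too low.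

B: And across the two sides?

A: The blind forecast of -19.0 kcal/mol for the reaction energy in electronic energy between the separate, relaxed molecules of the two sides at ωB97M-V/def2-TZVP//B3LYP-D3(BJ)/def2-SVP in the gas phase came out 1.0 kcal/mol too low, which counts as a hit.

B: Now change the kind of energy, step by step.

A: With vibrations included at their ground level, the same saddle point has a barrier of 34.3 kcal/mol in electronic energy with zero-point energy above the reactant at its lowest located minimum at ωB97M-V/def2-TZVP//B3LYP-D3(BJ)/def2-SVP in the gas phase. Thermal terms lead to a barrier of 33.9 kcal/mol in enthalpy above the reactant at its lowest located minimum at ωB97M-V/def2-TZVP//B3LYP-D3(BJ)/def2-SVP in the gas phase. Next comes a barrier of 35.2 kcal/mol in free energy (harmonic, 1 atm) above the reactant at its lowest located minimum at ωB97M-V/def2-TZVP//B3LYP-D3(BJ)/def2-SVP in the gas phase.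

B: What does the treatment of low modes after Grimme do?

A: It lets the entropy of each vibration lie between that of a harmonic oscillator and that of a free rotor, closer to the rotor the softer the vibration, while zero-point energy and enthalpy stay harmonic. With it one obtains a barrier of 34.9 kcal/mol in free energy (low modes after Grimme, 1 atm) above the reactant at its lowest located minimum at ωB97M-V/def2-TZVP//B3LYP-D3(BJ)/def2-SVP in the gas phase.

B: And the standard state?

A: In the harmonic treatment it is a barrier of 35.2 kcal/mol in free energy (harmonic, 1 M) above the reactant at its lowest located minimum at ωB97M-V/def2-TZVP//B3LYP-D3(BJ)/def2-SVP in the gas phase.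

B: Finally the other levels on the same geometries.

A: Side by side, keeping the structures of the saddle point and of the minima on both sides as B3LYP-D3(BJ)/def2-SVP gave them, the barrier in electronic energy above the reactant at its lowest located minimum in the gas phase is 29.0 kcal/mol at B3LYP-D3(BJ)/def2-SVP, 27.7 kcal/mol at B3LYP-D3(BJ)/6-31G(d), 36.6 kcal/mol at M06-2X/def2-TZVP and 35.6 kcal/mol at ωB97M-V/def2-TZVP. Against the geometry's own level, going from B3LYP-D3(BJ)/def2-SVP to M06-2X/def2-TZVP//B3LYP-D3(BJ)/def2-SVP, in electronic energy in the gas phase, raises the barrier, counted from the reactant at its lowest located minimum, by 7.6 kcal/mol.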